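In `N[C:9](=[O:5])[O:7][C:8](O)([OH:2])[CH3:4]>>N[C:9]([OH:5])([O:7][C:8](O)=[O:2])[CH3:4]`, C4-C9 and O5-H2 have to be made, and C8-C4 and O2-H2 have to be broken.

In this step, as in every member of its class, a carbon-carbon bond forms, a hydrogen-oxygen bond forms, a carbon-carbon bond breaks, a hydrogen-oxygen bond breaks, a carbon-oxygen single bond becomes a double bond and a carbon-oxygen double bond becomes a single bond; the members are steps that start from one molecule, all from two public data sets and recomputed here.

Of a structure only the changing bonds, and which of them have an atom in common, decide on membership; 10 non-hydrogen atoms is the largest member's size.

What does the reactant hold at its reacting atoms? C8 is a saturated carbon with four single bonds: to the methyl carbon C4, to O2 of a hydroxyl group whose hydrogen is H2, to the oxygen of a further hydroxyl group, and to O7. The oxygen O7 links C8 to C9. C9 is a carbonyl carbon, doubly bound to O5, and it also bears an amino group.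

What happens to the two carbon-oxygen bonds that change as drawn? C8-O2 rises to a double bond, and C9-O5 drops to a single bond.

Which atoms make up the ring at the saddle point? C4, C9, O5, H2, O2 and C8 form a ring of six there, and O7 lies outside it.

What is new in the product? C9 is now a saturated carbon that bears the methyl group and the new hydroxyl group of O5 and the former H2, beside its amino group and O7. C8 is now a carbonyl carbon, with O2 as its carbonyl oxygen, and it bears a hydroxyl group and O7.

In this class one molecule passes through the saddle point; its barriers here are measured from the minimum at the reactant end of the path, at B3LYP-D3(BJ)/def2-SVP, gas phase, on that level's own geometries and harmonic frequencies.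

To the electronic barrier is added the change in zero-point energy, the energy that a molecule's vibrations keep even at absolute zero.

This step's barrier: 78.7 kcal/mol in electronic energy, 76.1 kcal/mol with zero-point energy; the correction is -2.6 kcal/mol.

Among 162 steps of this class the correction runs from -4.6 kcal/mol to -2.2 kcal/mol in four cases of five, with -3.3 kcal/mol as its median; the step told here lies inside that range.

With 3.3 kcal/mol taken off, the electronic barrier met the barrier with zero-point energy within 1.3 kcal/mol in at least four of five counted steps; the same serves for a further step of the class.

Here: 78.7 kcal/mol less 3.3 kcal/mol leaves 75.4 kcal/mol, against 76.1 kcal/mol computed: 0.7 kcal/mol apart, inside the margin.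

How often such an estimate holds was counted on some computed cases of the class; for further cases it may hold less often.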